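`C1CC1[C:2]#[N+:4][O-:9].C[C:8]#[CH:3]>>C[c:8]1[o:9][n:4][c:2](C2CC2)[cH:3]1`

`C1CC1[C:2]#[N+:4][O-:9].CO[C:8]#[CH:3]>>CO[c:8]1[o:9][n:4][c:2](C2CC2)[cH:3]1`

As drawn, from left to right, either reaction is a 1,3-dipolar cycloaddition of a nitrile oxide to an alkyne.

The same nitrile oxide, `[O-:9][N+:4]#[C:2]C1CC1`, enters the methyl member and the methoxy member: a cyclopropyl ring sits on C2, C2 is triply bonded to N4, which carries the formal positive charge, and N4 is bonded to O9, which carries the formal negative charge. The other molecule in each reaction is a terminal alkyne, in which C3 bears a hydrogen and is triply bonded to C8: propyne, `[CH:3]#[C:8]C`, in the methyl member and methoxyethyne, `[CH:3]#[C:8]OC`, in the methoxy member. In both reactions two bonds form, C2-C3 and O9-C8, and no bond breaks as drawn. The triple bonds C2-N4 and C3-C8 of the reactants are ring bonds in the product. The one group that is changed is the group on C8: a methyl group in the methyl member, and a methoxy group, attached through its oxygen, in the methoxy member. It sits directly on a reacting atom, the atom that takes the new bond to O9. The products, `C[c:8]1[cH:3][c:2](C2CC2)[n:4][o:9]1` and `CO[c:8]1[cH:3][c:2](C2CC2)[n:4][o:9]1`, respectively, are isoxazoles: five-membered rings of C2, C3, C8, O9 and N4, with the cyclopropyl ring on C2 and the hydrogen on C3.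

No lower barrier is named where the two lie within 1.0 kcal/mol; the geometries come from B3LYP-D3(BJ)/def2-SVP for both kinds of energy, the harmonic frequencies from the same level; all barriers here come from one level, B3LYP-D3(BJ)/def2-SVP, in the gas phase; a barrier means, for both members, the height above the separated molecules; for the free energies every molecule counts as an ideal gas at 1 atm and 298.15 K; two freely moving molecules have become one body at the saddle point, which trades translation and rotation for vibration, and the free energy counts this trade where the electronic energy does not. The methyl member's barrier stands at 10.1 kcal/mol and the methoxy member's at 7.8 kcal/mol in electronic energy; the methoxy member's is the lower by 2.3 kcal/mol. In free energy, the methyl member has a barrier of 21.6 kcal/mol and the methoxy member one of 19.8 kcal/mol: the methoxy member has the lower one, by 1.8 kcal/mol. Going from electronic energy to free energy, the barrier of the methyl member moves by +11.5 kcal/mol, that of the methoxy member by +12.0 kcal/mol; taken as the methoxy member's barrier less the methyl member's, the gap is -2.3 kcal/mol in electronic energy and -1.8 kcal/mol in free energy, a move of 0.5 kcal/mol. Across 101 counted pairs of 82 reactions in this class, by size, the median move is 12.2 kcal/mol for a barrier and 0.7 kcal/mol for a gap, and eight gaps of ten move by 1.2 kcal/mol or less; 51 of the pairs have a gap that is called in electronic energy: in free energy the order is kept in 39 of these, turned round in none and too close to call in 12; this pair is among those counted. For a further pair of this class, the gap in free energy is estimated as the gap in electronic energy, plus or minus 1.2 kcal/mol in eight cases of ten; a barrier by itself moves by 12.2 kcal/mol in the median, at least twice as far as a gap (0.7 kcal/mol); these numbers are on the change of the kind of energy alone, not on how true the harmonic treatment is. With 0.5 kcal/mol, the move of this pair's gap lies within the 1.2 kcal/mol that eight of ten keep; the methoxy member has the lower barrier in electronic energy and in free energy alike: the order holds.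

How often such an estimate holds was counted on some computed cases of the class; for further cases it may hold less often.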